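The open chain of the hydroxy aldehyde `O=[CH:3][CH2:4][CH2:9][OH:5]` carries a functional group at each end: a formyl group, whose carbon C3 bears the hydrogen H3, and a hydroxyl group, whose oxygen O5 bears the hydrogen H5 and is bonded to the methylene carbon C9. The methylene carbon C4 links C3 to C9, and each of these two methylene carbons bears two hydrogens. The step as drawn is `O=[CH:3][CH2:4][CH2:9][OH:5]>>O=[C:3]=[CH2:4].[H][H].[O:5]=[CH2:9]`. What changes in this step is this: a hydrogen-hydrogen bond forms, a carbon-carbon bond breaks, a carbon-hydrogen bond breaks, a hydrogen-oxygen bond breaks, a carbon-carbon single bond becomes a double bond and a carbon-oxygen single bond becomes a double bond; the class of this step holds steps that start from one molecule, taken from two public data sets and computed anew, that share one pattern of such changes with it. Of a structure only the changing bonds, and which of them have an atom in common, decide on membership; 8 non-hydrogen atoms is the largest member's size. One reactant molecule gives three product molecules. H3 is bonded to carbon and H5 to oxygen, at opposite ends of the chain. C3-H3 breaks, O5-H5 breaks, and H5-H3 forms: these two hydrogens make up dihydrogen, `[H][H]`. C9-C4 breaks as well, and the skeleton divides into a fragment holding C3 and C4 and a fragment holding C9 and O5. C4-C3 rises to a double bond, and O5-C9 rises to a double bond. The products of these changes are ketene, `[CH2:4]=[C:3]=O`, in which C3 is bonded only to oxygen and C4, and formaldehyde, `[CH2:9]=[O:5]`, in which O5 is a carbonyl oxygen on C9. At the saddle point the reacting atoms H5, H3, C3, C4, C9 and O5 form a ring of six atoms. Measured from the minimum at the reactant end of the path, the two barriers share one level, B3LYP-D3(BJ)/def2-SVP, which also gave geometries and harmonic frequencies; the gas counts as ideal, 1 atm, 298.15 K; in this class one molecule passes through the saddle point. To reach a free energy of activation the electronic barrier is corrected for zero-point energy, for thermal enthalpy and, through minus the temperature times its change, for entropy. For this step the calculation gives 76.1 kcal/mol in electronic energy and 70.0 kcal/mol in free energy: its correction is -6.1 kcal/mol. 41 steps of the class are counted: their median correction is -7.5 kcal/mol, and four of five run from -8.7 kcal/mol to -5.5 kcal/mol; this step's correction lies inside that range. Taking 7.5 kcal/mol off the electronic barrier of each of these steps gave the one in free energy to within 2.0 kcal/mol in at least four cases in five: the margin to keep. Checked on this step itself: 68.6 kcal/mol from the rule, 70.0 kcal/mol from the calculation, a distance of 1.4 kcal/mol, inside the margin. With the geometries unchanged, a better level, ωB97M-V/def2-TZVP, gives this step an electronic barrier of 85.2 kcal/mol.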